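Question: what happens, bond by bond, in the step `CC(=O)/[CH:4]=[CH:9]/[CH2:2][N:1]=[N+:6]=[N-:8]>>CC(=O)[C@@H:4]([CH:9]=[CH2:2])[N:8]=[N+:6]=[N-:1]`, and how high is its barrier?

The bond N8-C4 has to be made and the bond N1-C2 has to be broken. The atoms that take part run in one chain in the reactant: C4, C9, C2, N1, N6, N8. The two ends of this chain, C4 and N8, are the atoms of the new bond, and its middle, C2 and N1, holds the bond that is lost. Between them, C9-C4 drops to a single bond and C2-C9 rises to a double bond. In the product, C2 is the methylene end of the double bond to C9. C4 carries the carbonyl group on both sides of the arrow, and in the product it also carries N8. The three nitrogens stay linked as N1, N6, N8, with double bonds drawn between them on both sides. N6 has the positive formal charge on both sides, while the negative one stands on N8 in the reactant and on N1 in the product. The step drawn here, read from left to right, is a [3,3]-sigmatropic shift of an allylic azide (Winstein rearrangement).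

For the numbers that follow, the level is B3LYP-D3(BJ)/def2-SVP in the gas phase and the energies are given in electronic energy, unless something else is named; a barrier is counted from the minimum at the reactant end of the path. The bond orders are of Wiberg's kind, in the IAO basis.

N8 and C4 are the pair to watch along the path, with N1 and C2 beside them. 23% into the stretch of the path in which the bonds change, the electronic energy at B3LYP-D3(BJ)/def2-SVP in the gas phase stands at 17.3 kcal/mol above the minimum at the reactant end of the path; N8-C4 is 2.40 Å long (bond order 0.12), N1-C2 is 1.75 Å long (0.70).

How high is the barrier of the step? The calculation gives a barrier of 25.2 kcal/mol in electronic energy above the minimum at the reactant end of the path at B3LYP-D3(BJ)/def2-SVP in the gas phase. Beside it stands a barrier of 27.9 kcal/mol in electronic energy above the minimum at the reactant end of the path at ωB97M-V/def2-TZVP//B3LYP-D3(BJ)/def2-SVP in the gas phase.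

Where does the transition state lie? The transition state lies at 53% of the stretch of the path in which the bonds change. Judged by how far the bond changes have come at the transition state, 53% on average (under 40% early, over 60% late), the transition state is central; the per cent of the stretch says where it lies on the way, which is another measure.

Which of N8-C4 and N1-C2 has come further at the transition state? N1-C2 is further along than N8-C4 at the transition state. The shape of the transition state is s-cis: the carbonyl group on C4 has its oxygen on the same side of its bond to C4 as the double bond C9-C4. The path has a single stage.

Do N8-C4 and N1-C2 change together or one after the other? Along the path N1-C2 changes before N8-C4. In figures, N1-C2 reaches half of its change at 40% of the stretch of the path in which the bonds change, and N8-C4 reaches half of its change at 62% of that stretch.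

Now back to the lengths and bond orders of N8-C4 and N1-C2, beyond the transition state. 98% into the stretch of the path in which the bonds change, the electronic energy at B3LYP-D3(BJ)/def2-SVP in the gas phase stands at 11.8 kcal/mol above the minimum at the reactant end of the path; N8-C4 is 1.55 Å long (bond order 0.86), N1-C2 is 2.70 Å long (0.04). The point at 98% of that stretch is not the path's end: its energy stands 7.7 kcal/mol above the minimum at the product end of the path. The step has a reaction energy in electronic energy between the minima at the two ends of the path at B3LYP-D3(BJ)/def2-SVP in the gas phase that comes to 4.1 kcal/mol.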